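`COc1ccc([C:8](=[O:7])[SiH2:3]C)cc1`

Let us start with what is on the board. In the reactant, C8 carries O7 as a carbonyl oxygen and is also bonded to Si3 and to a benzene ring, and that ring has a methoxy group at the position across from C8. Si3 carries a methyl group and two hydrogens. O7 and Si3 are both bonded to C8, and they share no bond with each other. Here is the step as we draw it: `COc1ccc([C:8](=[O:7])[SiH2:3]C)cc1>>COc1ccc([C:8][O:7][SiH2:3]C)cc1`. As drawn, from left to right, this step is a 1,2-shift of silicon from carbon to oxygen in an acylsilane.

On the right-hand side, Si3 is bonded to O7, and C8 is bonded to the ring and to O7 and to nothing else. Reading across, Si3-O7 forms, Si3-C8 breaks, and C8-O7 drops to a single bond. The ring, its methoxy group and the methyl group on silicon stay as drawn.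

The saddle point and the minima on both sides were optimised at B3LYP-D3(BJ)/def2-SVP, and every other level we use today is a single point on those geometries. So what is open? How high is the barrier, where does the product lie relative to the reactant, and how far do these numbers differ from level to level?

We need a convention for the energies: unless the sentence names something else, read every energy as electronic energy at B3LYP-D3(BJ)/def2-SVP in the gas phase and every barrier as measured from the reactant at its lowest located minimum. For the saddle point, the calculation arrives at a barrier that comes to 35.0 kcal/mol above the reactant at its lowest located minimum, in electronic energy at B3LYP-D3(BJ)/def2-SVP in the gas phase. The other end of the step carries a reaction energy that comes to 31.9 kcal/mol between the reactant and the product, each at its lowest located minimum, in electronic energy at B3LYP-D3(BJ)/def2-SVP in the gas phase.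

Now we turn to PBE0-D3(BJ)/def2-SVP. The saddle point here has a barrier that comes to 34.8 kcal/mol above the reactant at its lowest located minimum, in electronic energy at PBE0-D3(BJ)/def2-SVP//B3LYP-D3(BJ)/def2-SVP in the gas phase. The product end has a reaction energy that comes to 34.1 kcal/mol between the reactant and the product, each at its lowest located minimum, in electronic energy at PBE0-D3(BJ)/def2-SVP//B3LYP-D3(BJ)/def2-SVP in the gas phase. Against the geometry's own level, from B3LYP-D3(BJ)/def2-SVP to PBE0-D3(BJ)/def2-SVP//B3LYP-D3(BJ)/def2-SVP the barrier, counted from the reactant at its lowest located minimum, moves by 0.2 kcal/mol: the two values count as about the same; both barriers are in electronic energy in the gas phase.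

Next on the board comes ωB97X-D/def2-SVP. For the saddle point we write down a barrier that comes to 35.0 kcal/mol above the reactant at its lowest located minimum, in electronic energy at ωB97X-D/def2-SVP//B3LYP-D3(BJ)/def2-SVP in the gas phase. At the product end we write down a reaction energy that comes to 32.6 kcal/mol between the reactant and the product, each at its lowest located minimum, in electronic energy at ωB97X-D/def2-SVP//B3LYP-D3(BJ)/def2-SVP in the gas phase. Against the geometry's own level once more, from B3LYP-D3(BJ)/def2-SVP to ωB97X-D/def2-SVP//B3LYP-D3(BJ)/def2-SVP the barrier, counted from the reactant at its lowest located minimum, moves by 0.0 kcal/mol: the two values count as about the same; both barriers are in electronic energy in the gas phase. Outside that comparison, ωB97M-V/def2-TZVP, which benchmarks usually find more accurate, gives this step a barrier of 28.2 kcal/mol and a reaction energy of +25.2 kcal/mol on the same geometries.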